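`C[S@:5](=[O:2])[CH2:8][CH2:7]c1cccc(F)c1`

Which bonds change in this step, and what is each molecule on its two sides?

Look at the reacting atoms in the drawing. Sulfur S5 bears a methyl group, oxygen O2 and the methylene carbon C8, and the next carbon along the chain, C7, bears a fluorophenyl ring and H7: `C[S@:5](=[O:2])[CH2:8][CH2:7]c1cccc(F)c1>>C[S:5][OH:2].Fc1cccc([CH:7]=[CH2:8])c1`.

The step drawn here, read from left to right, is a sulfoxide syn elimination.

The left side is one molecule, a sulfoxide with a stereocentre at S5, drawn with a double bond to O2 and with a two-carbon chain that ends in the ring. The fluorine stands meta to C7 on that ring. Beside H7, C7 carries one further hydrogen, and C8 carries two.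

The right side is two molecules. One is small: S5 bears the methyl group and O2, O2 is drawn with a single bond to S5, and O2 bears the former H7. The other is an alkene, with C7 bearing the fluorophenyl ring and C8 as its methylene end.

H7 passes from C7 to O2, so H7-O2 is new and H7-C7 is gone. C8-S5 is gone as well. C7-C8 rises to a double bond.

All energies are electronic energies in the gas phase; one set of geometries, optimised at B3LYP-D3(BJ)/def2-SVP, serves both levels; a reaction energy is the difference between the separate, relaxed molecules of the two sides. At M06-2X/def2-TZVP this step's reaction energy is 15.8 kcal/mol; at ωB97M-V/def2-TZVP it is 18.0 kcal/mol: a shift of +2.2 kcal/mol. Among the 87 steps counted for this class, the median shift is +1.9 kcal/mol, with eight of ten between +1.5 kcal/mol and +2.3 kcal/mol; among those counted, this step lies inside that span. Given a further step of the class, the reaction energy at ωB97M-V/def2-TZVP is estimated as the one at M06-2X/def2-TZVP plus 1.9 kcal/mol, allowing 0.4 kcal/mol, as far as that span reaches from the median; such a margin covers the move from one level to the other and says nothing of the error left at the second. This step by the rule: 15.8 kcal/mol plus 1.9 kcal/mol comes to 17.7 kcal/mol; the value computed at ωB97M-V/def2-TZVP is 18.0 kcal/mol; the difference, 0.3 kcal/mol, is inside the margin.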